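`CC(C)O[C:3]([N:9](C)[CH2:7][CH:4]=[CH2:6])=[CH2:8]>>CC(C)O/[C:3](=[N:9]/C)[CH2:8][CH2:6][CH:4]=[CH2:7]`

`COC(OC)[C:3]([N:9](C)[CH2:7][CH:4]=[CH2:6])=[CH2:8]>>COC(OC)/[C:3](=[N:9]/C)[CH2:8][CH2:6][CH:4]=[CH2:7]`

As drawn, from left to right, either reaction is a Claisen-type [3,3]-sigmatropic rearrangement of an allyl vinyl or allyl aryl ether, sulfide or amine.

Both reactions share one reacting framework. N9 is a tertiary amine nitrogen carrying a methyl group, an allyl chain that runs C7, C4, C6 with its double bond at C4-C6, and a vinyl unit in which C3 is doubly bonded to C8. The six atoms C8, C3, N9, C7, C4 and C6 are the reacting atoms in each molecule. In the same step, C8-C6 forms and N9-C7 breaks, while C3-N9 and C7-C4 each rise to a double bond, and C8-C3 and C4-C6 each drop to a single bond. The one group that is changed sits on C3. In the isopropoxy member it is bound to C3 through its oxygen; in the dimethoxymethyl member it is bound through a carbon that carries two methoxy groups and one hydrogen. No bond to C3 forms or breaks as drawn, and C3 stands next to both C8, which takes up the new bond, and N9, whose bond to C7 breaks. The isopropoxy member's product is an imidate and the dimethoxymethyl member's an imine: in each, N9 keeps its methyl group, and C3 bears the group of that member and a four-carbon chain running C8, C6, C4, C7.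

A barrier means, for both members, the height above the reactant at its lowest located minimum; electronic energy and the level B3LYP-D3(BJ)/def2-SVP hold for every barrier here; a gap is called only where it is larger than 1.0 kcal/mol; each structure is the one optimised in the gas phase, and the solvent model is laid on it by a single point.

The barriers in the gas phase are 30.9 kcal/mol for the isopropoxy member and 36.3 kcal/mol for the dimethoxymethyl member, a gap of 5.4 kcal/mol with the isopropoxy member as the lower.

In a conductor-like polarizable continuum model of acetonitrile the barrier is 31.3 kcal/mol for the isopropoxy member and 35.4 kcal/mol for the dimethoxymethyl member; the isopropoxy member's is the lower by 4.1 kcal/mol.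

Going from the gas phase to the conductor-like model of acetonitrile, the barrier of the isopropoxy member moves by +0.4 kcal/mol, that of the dimethoxymethyl member by -0.9 kcal/mol; with its sign, as the dimethoxymethyl member's barrier less the isopropoxy member's, the gap reads +5.4 kcal/mol and then +4.1 kcal/mol: a move of 1.3 kcal/mol.

Taking the counted pairs of the class together, 1,479 pairs of 1,517 reactions, 1.3 kcal/mol is the median size of a barrier's move and 0.4 kcal/mol that of a gap's; eight of ten gaps move by 1.0 kcal/mol or less; counted over the 855 pairs whose gap is called in the gas phase: the same order in the conductor-like model of acetonitrile in 730, the other order in 1, too close to call in 124; this pair is among those counted.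

Turning to a further pair of the class, take the gap in the gas phase as the estimate of the gap in the conductor-like model of acetonitrile, usually to within 1.0 kcal/mol; a single barrier is another matter: its median move, 1.3 kcal/mol, is at least twice the gap's, 0.4 kcal/mol; how true the continuum model is lies outside these numbers.

This pair's own move of the gap, 1.3 kcal/mol, lies beyond the 1.0 kcal/mol of eight in ten; and the order stands: the lower barrier is the isopropoxy member's in the gas phase and in the conductor-like model of acetonitrile.

How often such an estimate holds was counted on some computed cases of the class; for further cases it may hold less often.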